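The forecaster thought at once of a swap between two neighbouring carbons. In `C[CH:2]([CH2:7][NH2:8])[O:4]N` the aminooxy group hangs on C2 through O4, C2 also carries the methyl group, and the amino nitrogen N8 sits on the methylene carbon C7. In `C[CH:2]([NH2:8])[CH2:7][O:4]N` the two groups have changed places. Read off the drawings, C2-O4 breaks and C7-N8 breaks, while C2-N8 forms and C7-O4 forms, and the four reacting atoms make a ring of four atoms at the saddle point.

The forecaster pictured each heteroatom bridging both carbons in that ring. It reasoned that a neutral, closed-shell molecule has no charge to spread out, so the exchange should be costly. The lone pairs on oxygen and nitrogen were expected to help each bridge somewhat, but the forecaster thought that they would also repel one another across the ring. The methyl group on C2 was expected to give limited help to a carbon short of electrons, and the forecaster judged that the terminal amino group on O4 would do nothing for the bridge. The forecaster concluded that the climb would be steep.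

On the look of the saddle point, the forecaster reasoned that reactant and product differ only in which carbon bears which heteroatom, so the step should cost or release next to nothing. It inferred that the transition state would lie in the middle of the path, with each heteroatom expected about midway between the two carbons. The forecaster assumed stretched bridging distances for both new bonds, and it thought that the carbon-oxygen one would be the shorter since oxygen is the smaller atom.

Now to the optimised structures, starting with nitrogen. In the starting material the calculation has C7-N8 at 1.46 Å at the reactant end of the path. The saddle point shows C7-N8 at 1.64 Å at the transition state and C2-N8 at 1.68 Å. For this new bond to nitrogen, the forecast of 2.05 Å for C2-N8 is 0.37 Å longer than the calculated value.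

Oxygen comes next. Its old bond starts as C2-O4 at 1.43 Å at the reactant end of the path. At the top of the path the structure has C2-O4 at 2.29 Å at the transition state and C7-O4 at 2.26 Å. The forecast of 2.00 Å for C7-O4 is 0.26 Å shorter than the calculated value.

How far has each bond come at that point? A word on definitions: the charges are IAO charges and the bond orders are of Wiberg's kind, in the IAO basis, at B3LYP-D3(BJ)/def2-SVP. On the nitrogen side, C2-N8 has covered 66% of the way to its product bond order at the transition state, and C7-N8 has covered 31% of the way to its product bond order. On the oxygen side, C2-O4 has covered 88% of the way to its product bond order, and C7-O4 has covered 15% of the way to its product bond order. The charge on oxygen goes along with this picture: the analysis finds O4 with a charge of -0.34 e at the reactant end of the path and O4 with a charge of -0.67 e at the transition state. Over the whole ring, on average the four forming and breaking bonds stand at 50% of their change in bond order. As to where the saddle point lies, the blind forecast that the transition state would be central holds: this is a central transition state.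

That leaves the energies, and for these the level is ωB97M-V/def2-TZVP//B3LYP-D3(BJ)/def2-SVP in the gas phase and the energies are given in electronic energy, unless something else is named; a barrier is counted from the minimum at the reactant end of the path. The two ends of the path are separated by a 0.7 kcal/mol reaction energy in electronic energy between the minima at the two ends of the path at ωB97M-V/def2-TZVP//B3LYP-D3(BJ)/def2-SVP in the gas phase. The swap itself comes out with a barrier of 84.1 kcal/mol in electronic energy above the minimum at the reactant end of the path at ωB97M-V/def2-TZVP//B3LYP-D3(BJ)/def2-SVP in the gas phase. Regarding that height, the blind forecast of 55.0 kcal/mol for the barrier in electronic energy above the minimum at the reactant end of the path at ωB97M-V/def2-TZVP//B3LYP-D3(BJ)/def2-SVP in the gas phase lies 29.1 kcal/mol under the calculated value.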